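Every bond and every group stay the same on both sides of this step, and that is where my answer to your question of how this ring moves begins. Here is the molecule: `c1cc(C(N[CH2:5][C:4]2([CH2:7][CH2:1][N:2](S(=O)(=O)CCC)[CH2:6][CH2:8]2)[CH2:3]C2CC2)=O)c(Cl)cc1Cl`.

What happens here is a piperidine ring moving out of its chair. Trace the ring by hand, from N2 through C1, C7, C4, C8 and C6 and back to N2; these atoms carry the motion. C1 and C6 flank N2, C7 and C8 flank C4, and all four are methylene carbons. The source of coordinates and energies is OrbMol v2 (a neural network potential).

Now look at what rides on the ring. N2 is bonded to the sulfur of a propylsulfonyl group. C4, across the ring from N2, carries no hydrogen and holds both arms of the molecule. C3 leads on to a cyclopropyl ring, and C5 leads through an amide nitrogen to a dichlorobenzoyl group, whose chlorines sit ortho and para to the carbonyl. Neither arm belongs to the ring, yet both travel with it as it folds.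

The drawing leaves several things open. Which way does each arm on C4 point at the start? Which shape does the ring reach at the end? Does the ring pucker deeper on the way, and does N2 stay pyramidal or open out? How tall is the barrier between the forms?

Take them in order. The chair is the one in which C5 on C4 is equatorial and C3 on C4 is axial. Whether this chair is the lower of the two was not computed. A chair lies at the start and a twist-boat at the end. In the chair the ring's puckering amplitude is 0.56 Å, at the top 0.59 Å, in the twist-boat 0.74 Å. At the top the angle sum at N2 comes to 360°; it is about 345° in the chair and about 360° in the twist-boat. The potential mimics ωB97M-V/def2-TZVPD. That leaves the energies, the last of your open questions. Barriers start from the starting form, as gas-phase electronic energy. The ring crosses a barrier of 6.4 kcal/mol. The path started from a single starting conformer. The twist-boat then faces a barrier of 4.1 kcal/mol for the way back. The second minimum sits 2.3 kcal/mol above the first. The inverted chair lies beyond this step and was not computed.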